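`CC(=O)OC[C:9]1=[CH:12][CH2:4][CH2:5][CH:7]=[C:11]1C.[CH:13]#[CH:8]`

Two bonds have to form, H4-C13 and H5-C8, and two have to break, H4-C4 and C5-H5, in the reaction `CC(=O)OC[C:9]1=[CH:12][CH2:4][CH2:5][CH:7]=[C:11]1C.[CH:13]#[CH:8]>>CC(=O)OC[c:9]1[cH:12][cH:4][cH:5][cH:7][c:11]1C.[CH2:13]=[CH2:8]`. C4 and C5 are neighbours in a six-membered ring made up of C9, C12, C4, C5, C7 and C11, and each of them gives up one hydrogen. C9 bears the acetoxymethyl group and C11 a methyl group. C13 and C8 are the two carbons of the alkyne, and each of them receives one of the two hydrogens. In the ring as drawn on the left, C9-C12 and C7-C11 are double bonds; on the right the ring is a benzene ring, and C13-C8 is the double bond of ethene.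

The step drawn here, read from left to right, is a transfer of two hydrogens from a cyclohexadiene to an alkyne, drawn as one step.

Its saddle point and the minima on both sides were optimised at B3LYP-D3(BJ)/def2-SVP, and every other level below is a single point on those structures. How high does the saddle point stand, what energy separates the two sides of the reaction, and how far do these numbers differ from level to level?

Unless something else is named, barriers are counted from the separated molecules and given in electronic energy, in the gas phase, at B3LYP-D3(BJ)/def2-SVP. For the optimised saddle point the calculation gives a 22.9 kcal/mol barrier above the separated molecules, in electronic energy at B3LYP-D3(BJ)/def2-SVP in the gas phase. For the step as a whole, the computed figure is a reaction energy that comes to -54.9 kcal/mol between the separate, relaxed molecules of the two sides, in electronic energy at B3LYP-D3(BJ)/def2-SVP in the gas phase.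

What happens to these numbers when the functional is kept and the basis set is exchanged? Single points on the optimised structures yield a 26.8 kcal/mol barrier above the separated molecules, in electronic energy at B3LYP-D3(BJ)/def2-TZVP//B3LYP-D3(BJ)/def2-SVP in the gas phase. The two sides of the reaction come out with a reaction energy that comes to -53.6 kcal/mol between the separate, relaxed molecules of the two sides, in electronic energy at B3LYP-D3(BJ)/def2-TZVP//B3LYP-D3(BJ)/def2-SVP in the gas phase. With B3LYP-D3(BJ)/def2-SVP as the reference, B3LYP-D3(BJ)/def2-TZVP//B3LYP-D3(BJ)/def2-SVP gives a barrier, counted from the separated molecules, that is 3.9 kcal/mol higher, in electronic energy in the gas phase.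

And when the basis set stays and the functional is exchanged? The saddle point now carries a 23.2 kcal/mol barrier above the separated molecules, in electronic energy at PBE0-D3(BJ)/def2-TZVP//B3LYP-D3(BJ)/def2-SVP in the gas phase. For the two sides the calculation arrives at a reaction energy that comes to -53.6 kcal/mol between the separate, relaxed molecules of the two sides, in electronic energy at PBE0-D3(BJ)/def2-TZVP//B3LYP-D3(BJ)/def2-SVP in the gas phase. With B3LYP-D3(BJ)/def2-SVP as the reference, PBE0-D3(BJ)/def2-TZVP//B3LYP-D3(BJ)/def2-SVP moves the barrier, counted from the separated molecules, by no more than 0.3 kcal/mol, in electronic energy in the gas phase: the two values count as about the same.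

Two levels remain, which share one functional and differ in basis set. The first of these assigns the saddle point a 31.5 kcal/mol barrier above the separated molecules, in electronic energy at M06-2X/6-31G(d)//B3LYP-D3(BJ)/def2-SVP in the gas phase. The step as a whole has a reaction energy that comes to -51.2 kcal/mol between the separate, relaxed molecules of the two sides, in electronic energy at M06-2X/6-31G(d)//B3LYP-D3(BJ)/def2-SVP in the gas phase. With B3LYP-D3(BJ)/def2-SVP as the reference, M06-2X/6-31G(d)//B3LYP-D3(BJ)/def2-SVP gives a barrier, counted from the separated molecules, that is 8.6 kcal/mol higher, in electronic energy in the gas phase. The second assigns the saddle point a 33.4 kcal/mol barrier above the separated molecules, in electronic energy at M06-2X/def2-TZVP//B3LYP-D3(BJ)/def2-SVP in the gas phase. Its figure for the step as a whole is a reaction energy that comes to -49.3 kcal/mol between the separate, relaxed molecules of the two sides, in electronic energy at M06-2X/def2-TZVP//B3LYP-D3(BJ)/def2-SVP in the gas phase. With B3LYP-D3(BJ)/def2-SVP as the reference, M06-2X/def2-TZVP//B3LYP-D3(BJ)/def2-SVP gives a barrier, counted from the separated molecules, that is 10.5 kcal/mol higher, in electronic energy in the gas phase.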